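In the diene `CO/[CH:3]=[CH:8]/[CH:9]=[CH2:2]` a methoxy group sits on the terminal carbon C3, and the other terminus, C2, is a bare methylene end. In the dienophile `C[C:4](C=O)=[CH2:6]` C4 bears both a methyl group and a formyl group, and C6 is a bare methylene end. Two bonds form on each path, and the termini can pair in two ways. The meta pairing forms C2-C4 and C3-C6, drawn for the endo meta path as `CO/[CH:3]=[CH:8]/[CH:9]=[CH2:2].C[C:4](C=O)=[CH2:6]>>CO[C@H:3]1[CH:8]=[CH:9][CH2:2][C@@:4](C)(C=O)[CH2:6]1`. The exo meta path forms the same two bonds and ends in `CO[C@H:3]1[CH:8]=[CH:9][CH2:2][C@:4](C)(C=O)[CH2:6]1`. The ortho pairing forms C2-C6 and C3-C4, with `CO[C@@H:3]1[CH:8]=[CH:9][CH2:2][CH2:6][C@:4]1(C)C=O` as the endo ortho product and `CO[C@@H:3]1[CH:8]=[CH:9][CH2:2][CH2:6][C@@:4]1(C)C=O` as the exo ortho product. The names endo and exo refer to the formyl group on the dienophile. In all four paths C9-C8 rises to a double bond, and C2-C9, C8-C3 and the carbon-carbon double bond of the dienophile each drop to a single bond. The reacting atoms form a ring of six atoms at each transition state.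

From these structures the forecaster reasoned that the methoxy group would concentrate nucleophilic character on C2. It reasoned that the aldehyde group would make C6 the electrophilic carbon. The best orbital match should therefore join C2 to C6 and C3 to C4. The forecaster expected that the meta pairing would place both meta paths above both ortho paths, since it would join the wrong ends. The forecaster thought that within each pair the endo path would lie below the exo path, since the carbonyl of the aldehyde group could overlap with the developing diene orbitals.

Unless something else is named, barriers are counted from the separated molecules and given in electronic energy, in the gas phase, at ωB97M-V/def2-TZVP//B3LYP-D3(BJ)/def2-SVP. The blind forecast that the barriers would rise in the order the endo ortho path, the exo ortho path, the endo meta path and the exo meta path holds as far as the calculation tells them apart: in rising order of the barrier in electronic energy above the separated molecules at ωB97M-V/def2-TZVP//B3LYP-D3(BJ)/def2-SVP in the gas phase: the endo ortho path, 17.6 kcal/mol, and the exo ortho path, 18.6 kcal/mol, about the same; the endo meta path, 21.5 kcal/mol, and the exo meta path, 21.7 kcal/mol, about the same.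

Within the ortho pair, the barrier in electronic energy above the separated molecules at ωB97M-V/def2-TZVP//B3LYP-D3(BJ)/def2-SVP in the gas phase of the endo ortho path and that of the exo ortho path lie 1.0 kcal/mol apart, which counts as about the same. The endo ortho path and the exo ortho path lie too close to name a winner. Across the two endo paths, the barrier in electronic energy above the separated molecules at ωB97M-V/def2-TZVP//B3LYP-D3(BJ)/def2-SVP in the gas phase of the endo ortho path lies 3.9 kcal/mol below that of the endo meta path. The four barriers span a range of 4.1 kcal/mol between the lowest and the highest value of the barrier in electronic energy above the separated molecules at ωB97M-V/def2-TZVP//B3LYP-D3(BJ)/def2-SVP in the gas phase in the series.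

The transition states themselves come next. The charges are IAO charges and the bond orders are of Wiberg's kind, in the IAO basis, at B3LYP-D3(BJ)/def2-SVP. The transition state is early in all four paths. How far has each new bond come? Take the endo meta path: C2-C4 has covered 29% of the way to its product bond order at the transition state of the endo meta path, and C3-C6 has covered 46% of the way to its product bond order. At the transition state of the endo meta path, C3-C6 is further along than C2-C4. On the exo ortho path the other pairing of termini applies: C2-C6 has covered 47% of the way to its product bond order at the transition state of the exo ortho path, and C3-C4 has covered 13% of the way to its product bond order. C2-C6 is further along than C3-C4 at the transition state of the exo ortho path. The exo meta path returns to the first pairing: C2-C4 has covered 28% of the way to its product bond order at the transition state of the exo meta path, and C3-C6 has covered 44% of the way to its product bond order. C3-C6 is further along than C2-C4 at the transition state of the exo meta path. For the endo ortho path, C2-C6 has covered 48% of the way to its product bond order at the transition state of the endo ortho path, and C3-C4 has covered 15% of the way to its product bond order. At the transition state of the endo ortho path, C2-C6 is further along than C3-C4.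

The terminal carbons C2 and C6 can be compared in the same order. The endo meta path has C2 with a charge of -0.28 e at the transition state of the endo meta path and C6 with a charge of -0.27 e. The exo ortho path has C2 with a charge of -0.26 e at the transition state of the exo ortho path and C6 with a charge of -0.22 e. The exo meta path has C2 with a charge of -0.28 e at the transition state of the exo meta path and C6 with a charge of -0.27 e. The endo ortho path has C2 with a charge of -0.26 e at the transition state of the endo ortho path and C6 with a charge of -0.23 e.

The products remain. Formation of the ring comes out as a reaction energy of -39.0 kcal/mol in electronic energy between the separate, relaxed molecules of the two sides at ωB97M-V/def2-TZVP//B3LYP-D3(BJ)/def2-SVP in the gas phase on the endo meta path. The second path to be followed here shows a reaction energy of -37.8 kcal/mol in electronic energy between the separate, relaxed molecules of the two sides at ωB97M-V/def2-TZVP//B3LYP-D3(BJ)/def2-SVP in the gas phase on the exo ortho path. Next comes a reaction energy of -38.1 kcal/mol in electronic energy between the separate, relaxed molecules of the two sides at ωB97M-V/def2-TZVP//B3LYP-D3(BJ)/def2-SVP in the gas phase on the exo meta path. The series closes with a reaction energy of -37.8 kcal/mol in electronic energy between the separate, relaxed molecules of the two sides at ωB97M-V/def2-TZVP//B3LYP-D3(BJ)/def2-SVP in the gas phase on the endo ortho path.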